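The groups at the reacting atoms can be read from the drawing: `C/[N:7]=[C:3](\C)[O:4][C:8](=O)c1cccc([N+](=O)[O-])c1>>C[N:7]([C:3](C)=[O:4])[C:8](=O)c1cccc([N+](=O)[O-])c1`. The step drawn here, read from left to right, is a Mumm rearrangement. In the reactant, O4 is the oxygen that bridges C3 and C8. N7, the atom that receives the new bond, carries a methyl group and stands in a double bond to C3, and C3 also bears a methyl group. C8 is a carbonyl carbon: besides O4 it bears a doubly bonded oxygen and a benzene ring, and that ring carries a nitro group meta to C8. The product is an imide, in which N7 bears three carbon groups: the methyl group, the acetyl carbon C3 and the aroyl carbon C8. O4 is now the carbonyl oxygen of that acetyl group, bonded to C3 alone. The reactant holds one carbonyl group, at C8; the product holds two, at C3 and C8. One bond is new on the product side, N7-C8, and one is gone, O4-C8. In the same step C3-O4 rises to a double bond and C3-N7 drops to a single bond. O4, C3 and N7 form a three-atom chain, and C8 sits at its oxygen end on the left and at its nitrogen end on the right. Both sides hold the same atoms, and each side is a single molecule. The two reaction energies told here are taken between the reactant and the product, each at its lowest located minimum, as the product side's energy less the reactant side's; throughout this class one molecule becomes another; the level is B3LYP-D3(BJ)/def2-SVP in the gas phase, for geometries and harmonic frequencies too. The electronic reaction energy of this step, -14.7 kcal/mol, becomes -14.1 kcal/mol with zero-point energy: the correction amounts to +0.6 kcal/mol. The correction is a change in zero-point energy, the energy that every vibration keeps even at absolute zero: no molecule is gained or lost here, so the correction reflects stiffer or softer vibrations, not more or fewer of them. Across all classes, over 14,077 computed steps in which one molecule becomes another (none larger than 26 non-hydrogen atoms), the corrections have their median at 0.0 kcal/mol; -0.9 kcal/mol to +1.8 kcal/mol holds four in five; for any such step of a class not counted here the electronic reaction energy stands as the estimate; margin 1.8 kcal/mol. In this one class 147 steps are counted: median correction +0.9 kcal/mol, four fifths of them between +0.4 kcal/mol and +1.1 kcal/mol; this step lies inside that range. The finer rule puts the reaction energy with zero-point energy of a further step of the class at its electronic reaction energy plus 0.9 kcal/mol, margin 0.5 kcal/mol, that range's farthest reach from its median; a margin here is on the correction alone, not on the reaction energy's own accuracy. Here the rule by the count of molecules leaves -14.7 kcal/mol as it stands, and the calculation gives -14.1 kcal/mol: a gap of 0.6 kcal/mol, inside that rule's margin of 1.8 kcal/mol. By the class's median, -14.7 kcal/mol plus 0.9 kcal/mol, the estimate for this step is -13.8 kcal/mol: a gap of 0.3 kcal/mol to the computed -14.1 kcal/mol, inside the class's margin of 0.5 kcal/mol; of the two the class's rule lands nearer.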